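`[CH3:7][OH:4].C[C:2](c1c(F)c(F)c(F)c(F)c1F)=[O:3]>>[CH2:7]=[O:4].C[C@H:2](c1c(F)c(F)c(F)c(F)c1F)[OH:3]`

`[CH3:7][OH:4].COC(=O)c1ccc([C:2](C)=[O:3])cc1>>[CH2:7]=[O:4].COC(=O)c1ccc([C@H:2](C)[OH:3])cc1`

The pair shown is made of two reactions of a single class: from left to right as drawn, an uncatalysed transfer of two hydrogens from an alcohol to a carbonyl group each time.

Methanol stands on the left-hand side and formaldehyde on the right-hand side of both the pentafluorophenyl member and the 4-(methoxycarbonyl)phenyl member, and the atoms whose bonds change carry the same labels in the two drawings. The other molecule on the left is in each case a ketone, in which C2 is double-bonded to O3 and bears a methyl group and an aryl ring; the other molecule on the right is the corresponding secondary alcohol. Two bonds form: H7-C2 and H4-O3. Two bonds break: H7-C7 and O4-H4. The C7-O4 bond rises to a double bond, and the C2-O3 bond drops to a single bond. The one group that differs between the members is the aryl ring on C2. In the pentafluorophenyl member, fluorine stands on each of the five ring carbons other than the one bound to C2. In the 4-(methoxycarbonyl)phenyl member, a methoxycarbonyl group stands on the ring carbon opposite the one bound to C2, and the other four ring carbons bear hydrogen. On the left-hand side and on the right-hand side alike, the ring sits directly on C2, an atom whose bonds change. The fluorine atoms and the methoxycarbonyl group stand on the ring, beyond the carbon bound to C2.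

Reactants and products keep the structures optimised at B3LYP-D3(BJ)/def2-SVP, where their harmonic frequencies are computed as well; lower means more negative or less positive, and a lower member is named only where the two differ by more than 1.0 kcal/mol; the level B3LYP-D3(BJ)/def2-SVP and the gas phase are common to the four reaction energies; both reaction energies are defined alike: the difference between the separate, relaxed molecules of the two sides, with the left-hand side subtracted; the conditions behind a free energy are an ideal gas at 1 atm for each molecule, and 298.15 K.

In electronic energy the reaction energy of the pentafluorophenyl member is 4.9 kcal/mol and that of the 4-(methoxycarbonyl)phenyl member 10.0 kcal/mol: the pentafluorophenyl member is lower in reaction energy by 5.1 kcal/mol.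

For the reaction energy in free energy the calculation returns 5.9 kcal/mol for the pentafluorophenyl member and 10.2 kcal/mol for the 4-(methoxycarbonyl)phenyl member, so that the pentafluorophenyl member lies 4.3 kcal/mol lower.

The 4-(methoxycarbonyl)phenyl member's reaction energy less the pentafluorophenyl member's equals the energy of an exchange on paper, in which the 4-(methoxycarbonyl)phenyl member's reaction runs forwards and the pentafluorophenyl member's backwards.

The pentafluorophenyl member's reaction energy shifts by +1.0 kcal/mol between electronic energy and free energy; the 4-(methoxycarbonyl)phenyl member's shifts by +0.2 kcal/mol; the difference reads +5.1 kcal/mol in electronic energy and +4.3 kcal/mol in free energy and so changes by 0.8 kcal/mol.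

Within the class (242 counted pairs from 215 reactions), signs aside, the median is 0.9 kcal/mol for a reaction energy's shift and 0.4 kcal/mol for a difference's change, and 0.9 kcal/mol bounds the change in eight pairs out of ten; ranking is possible in electronic energy for 153 pairs: in free energy the ranking comes out the same in 142, opposite in none, too close to call in 11; this pair is part of that count.

If the pair is a new one of this class, estimate the difference in free energy by the one in electronic energy; eight times out of ten the two lie within 0.9 kcal/mol; the lower member stays the lower in 142 of 153 pairs that can be ranked; one reaction energy alone shifts by 0.9 kcal/mol in the median, at least double the 0.4 kcal/mol of a difference; the accuracy of the harmonic treatment is not what these counts test.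

This pair's own difference changes by 0.8 kcal/mol between the two settings, within the rule's 0.9 kcal/mol; and the pentafluorophenyl member keeps the lower reaction energy from electronic energy to free energy.

How often such an estimate holds was counted on some computed cases of the class; for further cases it may hold less often.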